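Which bonds have to be made and which have to be broken in `[CH:4]#[N+:2][CH2-:6].FC(F)(F)OC[C:5]#[CH:9]>>FC(F)(F)OC[C:5]1=[CH:9][CH2:6][N:2]=[CH:4]1`? Two bonds have to be made, C4-C5 and C6-C9, and none is drawn as broken: every bond of the two starting molecules still joins the same atoms in the product.

Now take the two molecules one at a time. The left-hand partner, `[CH:4]#[N+:2][CH2-:6]`, is a chain of three heavy atoms: C4, N2 and C6. C4 carries one hydrogen and is joined to N2 by a triple bond. N2 bears the formal positive charge and has a single bond to C6. C6 carries two hydrogens and bears the formal negative charge. The right-hand partner is `FC(F)(F)OC[C:5]#[CH:9]`, in which C5 and C9 are joined by a triple bond. C9 carries one hydrogen. C5 carries a methylene group, that methylene group is bonded to an oxygen, and that oxygen is bonded to a trifluoromethyl group.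

The step drawn here, read from left to right, is a 1,3-dipolar cycloaddition of a nitrile ylide to an alkyne.

What does that look like atom by atom? The two ends of the three-atom chain each take one carbon of the triple bond. Which end goes to which carbon? The drawing tells you: C4, with its one hydrogen, is bonded to the substituted carbon C5, and the methylene carbon C6 is bonded to the terminal carbon C9.

The product is `FC(F)(F)OC[C:5]1=[CH:9][CH2:6][N:2]=[CH:4]1`. It holds a five-membered ring and has no formal charges. Walk round that ring and you pass C4, C5, C9, C6 and N2, then return to C4. C5-C9 is drawn triple on the left of the arrow and double on the right. N2 has a triple bond on the left, and on the right it has a double bond to C4.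

What do the reacting carbons bear? C4 and C9 each keep their one hydrogen, and C6 keeps its two. C5 alone carries a group other than hydrogen: the side chain with its methylene group, its oxygen and its trifluoromethyl group, which now hangs from the ring.

How far along its path does the saddle point of this step lie, and where does that stand among steps of the same class?

Counted from the complex of the two partners, the energies are electronic, at B3LYP-D3(BJ)/def2-SVP in the gas phase; how far a bond has come is measured by the share made of its change in Wiberg bond order from end to end of the path. The barrier comes to 7.6 kcal/mol, the reaction energy to -89.9 kcal/mol. The saddle point has C4-C5 at 2.49 Å (bond order 0.19) and C6-C9 at 2.41 Å (bond order 0.23). There the two forming bonds have come 19% of their way on the mean; in its class, 207 steps computed alike, the median is 19% and eight of ten lie between 16% and 20%: this step lies at that median. These steps split at their median reaction energy, -86.8 kcal/mol: the more downhill half has its saddle points at a median of 18%, the other half at 19%: within a point of each other: in this class the two halves do not part; this step is of the more downhill half. Three classes computed alike, in the order of their median reaction energies, each with that median and with the median of how far the bonds have come at its saddle points: this step's own class, 207 steps: -86.8 kcal/mol, 19%; 144 steps of the kind a Chapman rearrangement: -18.8 kcal/mol, 46%; 60 steps of the kind a loss of carbon dioxide from a 4-alkylidene beta-lactone to an allene: -3.3 kcal/mol, 61%. On a next step of this step's class allow for 3 points to either side of the class's median: eight of ten or more of its steps lie within that.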